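Student: How high is the barrier for splitting dihydrogen out of `CNCO`, and what does the saddle point look like?

Tutor: Let me answer with a forecast made from the structures alone, and then set the calculation beside it. On seeing the structures, the forecaster pictured the two hydrogens leaving in one act through a ring of four atoms. It reasoned that the hydrogen on oxygen would be somewhat positive and that the hydrogen on carbon would be somewhat hydridic. The forecaster argued that the lone pair on nitrogen could feed electron density toward the carbon while its bond to hydrogen stretched, and that this should make the stretching cheaper. It thought that the amide product would be a stable one, which should also pull the barrier down. Against this, the forecaster reasoned that two strong sigma bonds would have to break while the hydrogens overlapped poorly, so it expected a costly step all the same. For the geometry, it expected the carbon-hydrogen bond to be clearly stretched and the two hydrogens to stand close to their final separation. The forecaster judged that the new bond would be largely made and the breaking bonds largely gone, so it guessed a late transition state.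

Now read the drawn structures yourself: `CN[CH2:5][OH:1]>>CN[CH:5]=[O:1].[H][H]`. C5-H5 breaks, O1-H1 breaks, H1-H5 forms, and C5-O1 rises to a double bond. The atoms C5, H5, H1 and O1 form the ring of four atoms at the transition state. The methylamino group on C5 keeps all its bonds.

What are the distances in that ring? The calculation gives lengths of 1.33 Å for H1-H5 and 2.03 Å for C5-H5 and 1.09 Å for O1-H1 at the transition state. For what lies behind the distances we need a convention: the charges are IAO charges and the bond orders are of Wiberg's kind, in the IAO basis, at B3LYP-D3(BJ)/def2-SVP on the data set's geometries. On the carbon-hydrogen bond, C5-H5 stands at 74% of its change in bond order at the transition state. On the oxygen-hydrogen bond, O1-H1 stands at 39% of its change in bond order. On the new bond between the hydrogens, H1-H5 stands at 27% of its change in bond order. Over the ring, the three forming and breaking bonds have made 47% of their change in bond order on average. Comparing the two breaking bonds, the bond order of C5-H5 at the transition state, 0.24, is smaller than that of O1-H1, 0.54. The carbonyl in the making shows a C5-O1 bond order of 1.21 at the transition state. As for the polarity of the two hydrogens, the calculation finds H5 with a charge of -0.48 e and H1 with a charge of 0.30 e.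

Now we can ask about height, and here a word on bookkeeping: what follows is electronic energy at B3LYP-D3/TZVP in the gas phase wherever nothing else is named, with each barrier counted from the reactant as the data set optimised it on its own. Bond orders and charges are ours, at B3LYP-D3(BJ)/def2-SVP on the geometries of the RGD1 data set; the energies are that set's own, at B3LYP-D3/TZVP; the set assigned the saddle point to this reaction with a trained classifier, and it reports no path followed from it at a DFT level. For the forward step the calculation gives a 71.5 kcal/mol barrier in electronic energy at B3LYP-D3/TZVP in the gas phase (above the reactant as the data set optimised it on its own). Between the two sides it gives a reaction energy of 3.3 kcal/mol in electronic energy at B3LYP-D3/TZVP in the gas phase (between the molecules of the two sides, each as the data set optimised it on its own). For the way back, adding dihydrogen to `CNC=O`, it gives a reverse barrier of 68.2 kcal/mol in electronic energy at B3LYP-D3/TZVP in the gas phase (above the separate products, each as the data set optimised it on its own).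

That leaves the comparison, item by item. On the barrier: the blind forecast of 79.0 kcal/mol for the barrier in electronic energy at B3LYP-D3/TZVP in the gas phase (above the reactant as the data set optimised it on its own) lies 7.5 kcal/mol over the calculated value. On the distance between the two hydrogens: the blind forecast of 0.98 Å for H1-H5 at the transition state is 0.35 Å shorter than the calculated value. On the carbon-hydrogen distance: the forecast of 1.52 Å for C5-H5 is 0.51 Å shorter than the calculated value. On the position of the saddle point: the blind forecast that the transition state would be late does not hold: this is a central transition state.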